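What exactly changes between the two sides of this step, atom by atom?

Read the groups off the drawing: `C[BH-:3](C)/[O+:4]=[CH:1]/Cc1ccccc1F>>C[B:3](C)[O:4][CH2:1]Cc1ccccc1F`. On the left, boron B3 bears two methyl groups and the hydrogen H3. Carbon C1 bears its own hydrogen and a methylene group, and that methylene group leads to a benzene ring with a fluorine ortho to it. The step drawn here, read from left to right, is a hydride shift from boron to carbon in the Lewis adduct of a borane and a carbonyl compound.

The left-hand molecule is a single species that carries two formal charges, a negative one on B3 and a positive one on O4. Its oxygen O4 is doubly bonded to C1, and C1 is a three-coordinate carbon. The right-hand molecule is a neutral alkoxydimethylborane, in which O4 is the link between boron and a two-carbon chain ending at the ring. One bond is new on the product side: H3-C1, which gives C1 a second hydrogen and makes it a four-coordinate methylene carbon. One bond is gone: B3-H3, the only bond to hydrogen that boron has on the left. The double bond C1-O4 drops to a single bond. On the right, neither B3 nor O4 carries a formal charge.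

The geometries, the harmonic frequencies and the energies all come from one level, B3LYP-D3(BJ)/def2-SVP in the gas phase; the class is one in which one molecule becomes another; for both reaction energies the reactant side's energy is taken off the product side's: a difference between the reactant and the product, each at its lowest located minimum; free energies are for ideal gases at 298.15 K, each species at 1 atm. This step has an electronic reaction energy of -48.9 kcal/mol; in free energy it stands at -44.9 kcal/mol: a correction of +4.0 kcal/mol. The number of molecules stays the same, so translation and nearly all rotation carry over: the entropy term alone comes to +1.7 kcal/mol; the remaining +2.3 kcal/mol of the correction comes from zero-point energy and thermal enthalpy. Class aside, over 14,077 computed steps in which one molecule becomes another, none larger than 26 non-hydrogen atoms, the middle one of the corrections is 0.0 kcal/mol; four in five stay between -1.7 kcal/mol and +2.8 kcal/mol; for a step whose class is not counted, that gives: the electronic reaction energy as it stands, margin 2.8 kcal/mol. In this class by itself 253 steps are counted: a median correction of +2.8 kcal/mol, with four in five from +1.7 kcal/mol to +3.7 kcal/mol; this step's own correction lies over that range. Knowing the class sharpens the estimate: add 2.8 kcal/mol to the electronic reaction energy of a further step to reach the one in free energy, margin 1.1 kcal/mol (how far that range reaches from its median); the margins told here describe the correction's spread, not the reaction energy's accuracy. Here the rule by the count of molecules leaves -48.9 kcal/mol as it stands, and the calculation gives -44.9 kcal/mol: a gap of 4.0 kcal/mol, outside that rule's margin of 2.8 kcal/mol. By the class's median, -48.9 kcal/mol plus 2.8 kcal/mol, the estimate for this step is -46.1 kcal/mol: a gap of 1.2 kcal/mol to the computed -44.9 kcal/mol, outside the class's margin of 1.1 kcal/mol; of the two the class's rule lands nearer.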